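We begin at the reactant end of the path, with the whole step written out on the board: `c1cc([C:2]#[N+:8][S-:4])ccc1C1CC1.Br[C:7]#[CH:6]>>Br[c:7]1[s:4][n:8][c:2](-c2ccc(C3CC3)cc2)[cH:6]1`. On the left stands the nitrile sulfide `[S-:4][N+:8]#[C:2]c1ccc(C2CC2)cc1`. Its carbon C2 carries a benzene ring, and that ring holds a cyclopropyl group at the para position. C2 is triple-bonded to N8, which bears the positive formal charge, and N8 is joined to S4, which bears the negative one. The partner is the alkyne `[CH:6]#[C:7]Br`: bromine is bonded to C7, hydrogen is bonded to C6, and a triple bond joins those two carbons. On the right stands the product `Brc1cc(-c2ccc(C3CC3)cc2)ns1`, and as drawn it holds a five-membered ring.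

Let us read the new connections off the labels. C2-C6 forms, joining the carbon with the benzene ring to the carbon with the hydrogen. S4-C7 forms, joining sulfur to the carbon with the bromine. These are the two new bonds that close the ring. Bromine stays on C7 and the benzene ring stays on C2 in the drawing.

As drawn, from left to right, this step is a 1,3-dipolar cycloaddition of a nitrile sulfide to an alkyne.

We need two conventions on the board for what comes next. Energies are given in electronic energy at B3LYP-D3(BJ)/def2-SVP in the gas phase, unless something else is named, and a barrier is counted from the complex of the two partners. The bond orders are of Wiberg's kind, in the IAO basis.

Where do C2-C6 and S4-C7 stand near the start of the stretch? In the calculation, at 1% of the stretch of the path in which the bonds change the electronic energy at B3LYP-D3(BJ)/def2-SVP in the gas phase is 9.9 kcal/mol above the complex of the two partners, with C2-C6 at 2.61 Å (bond order 0.06), S4-C7 at 2.96 Å (0.07).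

C6 carries the hydrogen and C7 carries the bromine, and we keep our eyes on those two carbons. Where does the transition state lie? The transition state lies at 22% of the stretch of the path in which the bonds change. And how high is it? The calculation gives a barrier of 13.7 kcal/mol in electronic energy above the complex of the two partners at B3LYP-D3(BJ)/def2-SVP in the gas phase. Beside it stands a barrier of 16.4 kcal/mol in electronic energy above the complex of the two partners at ωB97M-V/def2-TZVP//B3LYP-D3(BJ)/def2-SVP in the gas phase.

How far have the bond changes come at the transition state? Judged by how far the bond changes have come at the transition state, 18% on average (under 40% early, over 60% late), the transition state is early; the per cent of the stretch says where it lies on the way, which is another measure. Along the path the bonds change in one stage.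

Now we look at C2 and C6, and at S4 and C7, near the close of the stretch: at 97% of the stretch of the path in which the bonds change the electronic energy at B3LYP-D3(BJ)/def2-SVP in the gas phase is 63.0 kcal/mol below the complex of the two partners, with C2-C6 at 1.49 Å (bond order 1.17), S4-C7 at 1.90 Å (1.06). The point at 97% of that stretch is not the path's end: its energy stands 14.9 kcal/mol above the minimum at the product end of the path. The calculation has a -77.9 kcal/mol reaction energy in electronic energy between the minima at the two ends of the path at B3LYP-D3(BJ)/def2-SVP in the gas phase.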